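`N(c1c(N[C@H]2[C@H:4](C(C)(C)C)[C@@H:9]([C:8](=[O:3])O)[N:6]([C@H:1]2c2ccccc2C(C)C)[C:10]([C@H:2]2OCCC[CH2:7]2)=[O:5])cccn1)(C)C`

The moving part is the bond C10-N6 in `N(c1c(N[C@H]2[C@H:4](C(C)(C)C)[C@@H:9]([C:8](=[O:3])O)[N:6]([C@H:1]2c2ccccc2C(C)C)[C:10]([C@H:2]2OCCC[CH2:7]2)=[O:5])cccn1)(C)C`. The motion is a rotation about the carbon-nitrogen bond in a tertiary amide. Nitrogen N6 belongs to a pyrrolidine ring, where it is bonded to the ring carbons C1 and C9, and it also carries the carbonyl carbon C10. OrbMol v2 (a neural network potential) yielded both geometries and energies. Carbon C10 holds oxygen O5 and joins C2 of a tetrahydropyran ring, and C2 is bonded to the ring oxygen on one side and to C7 on the other. Carbon C9 bears a carboxylic acid through C8, whose carbonyl oxygen is O3, and its ring neighbour C4 carries a tertiary butyl group. Carbon C1 bears a benzene ring with an isopropyl group beside the point of attachment. The remaining ring carbon, between C1 and C4, holds an amino link to a pyridine ring that bears a dimethylamino group.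

The drawing leaves several questions open. Which ring carbon faces O5 at each end of the turn? How far do the bonds at C10 and the geometry at N6 change on the way? Do the single bonds beside the amide stay still? What does the turn cost in energy?

The answer now takes the geometry point by point. C9 and C1 trade places: C9 is on the side of O5 in the first minimum, C1 in the second minimum. The torsion angle O5-C10-N6-C9 goes from about 10° in the first minimum to 133° in the transition state and to about -175° in the second minimum. At the transition state the torsion angle O5-C10-N6-C1 comes to -92°; it is about 180° in the first minimum and about -10° in the second minimum. C10-N6 stands at 1.42 Å at the transition state, against 1.36 Å in the first minimum and 1.37 Å in the second minimum. C10-O5 comes to 1.20 Å at the saddle, against 1.22 Å in the first minimum and 1.22 Å in the second minimum. The total of the bond angles around N6 is 359° in the first minimum, about 345° at the transition state and 358° in the second minimum.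

The groups on both sides of the amide take part too. C9-C8 turns as well on the way. The torsion C4-C9-C8-O3 runs from about -105° through -144° at the transition state to about -105°. C10-C2 turns as well on the way. The torsion N6-C10-C2-C7 goes from about -165° in the first minimum to 117° in the transition structure and to about 90° in the second minimum. The potential stands in for ωB97M-V in def2-TZVPD. The energies follow along the same path.

The measure is gas-phase electronic energy, from the first minimum, except where stated. The path carries a barrier of 14.2 kcal/mol in electronic energy. The path began from one starting conformer. The profile also holds a return barrier of 11.4 kcal/mol in electronic energy. The second minimum sits 2.8 kcal/mol above the first in electronic energy. Thermal terms give a barrier of 13.3 kcal/mol in free energy at 298 K, low modes after Grimme. The free energy of the step at 298 K comes to 2.5 kcal/mol. Only one of the two ways over the top was calculated.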